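In the reaction `C[C:5]1=[CH:2][S:6][C@H:1]1c1cccnc1>>C/[C:5]([CH:2]=[S:6])=[CH:1]\c1cccnc1`, the four-membered ring of the reactant carries a pyridine ring and a hydrogen on C1, which is bonded to S6 and C5. Next to C1, C5 carries a methyl group and is joined by the ring double bond to C2, which bears a hydrogen and is bonded to S6. The step drawn here, read from left to right, is a four-electron ring opening of a 2H-thiete. S6-C1 breaks, S6-C2 rises to a double bond, C5-C1 rises to a double bond and C2-C5 drops to a single bond. In the product, C1 with its pyridine ring and C5 with its methyl group are the two ends of the new carbon-carbon double bond, and C2 and S6 form a carbon-sulfur double bond at the end of the chain.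

The saddle point and the minima on both sides were optimised at B3LYP-D3(BJ)/def2-SVP, and every other level here is a single point on those geometries. How high is the barrier at each level, and how far apart do the levels place it? Energies are given in electronic energy at B3LYP-D3(BJ)/def2-SVP in the gas phase, unless something else is named, and a barrier is counted from the reactant at its lowest located minimum.

The shifts come first. For the opening single point, set against B3LYP-D3(BJ)/def2-SVP, B3LYP/6-31G(d)//B3LYP-D3(BJ)/def2-SVP lowers the barrier, counted from the reactant at its lowest located minimum, by 1.7 kcal/mol, both in electronic energy in the gas phase. Next, set against B3LYP-D3(BJ)/def2-SVP, PBE0-D3(BJ)/def2-TZVP//B3LYP-D3(BJ)/def2-SVP raises the barrier, counted from the reactant at its lowest located minimum, by 4.4 kcal/mol, both in electronic energy in the gas phase. Two single points remain, which share a functional and differ in basis set. With the first of these, set against B3LYP-D3(BJ)/def2-SVP, ωB97X-D/6-311+G(d,p)//B3LYP-D3(BJ)/def2-SVP raises the barrier, counted from the reactant at its lowest located minimum, by 5.9 kcal/mol, both in electronic energy in the gas phase. With the second, set against B3LYP-D3(BJ)/def2-SVP, ωB97X-D/def2-SVP//B3LYP-D3(BJ)/def2-SVP raises the barrier, counted from the reactant at its lowest located minimum, by 6.6 kcal/mol, both in electronic energy in the gas phase.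

What do these shifts leave as barriers? The calculated values begin with a barrier of 19.2 kcal/mol in electronic energy above the reactant at its lowest located minimum at B3LYP-D3(BJ)/def2-SVP in the gas phase. Then comes a barrier of 17.5 kcal/mol in electronic energy above the reactant at its lowest located minimum at B3LYP/6-31G(d)//B3LYP-D3(BJ)/def2-SVP in the gas phase. The next single point yields a barrier of 23.6 kcal/mol in electronic energy above the reactant at its lowest located minimum at PBE0-D3(BJ)/def2-TZVP//B3LYP-D3(BJ)/def2-SVP in the gas phase. After that stands a barrier of 25.0 kcal/mol in electronic energy above the reactant at its lowest located minimum at ωB97X-D/6-311+G(d,p)//B3LYP-D3(BJ)/def2-SVP in the gas phase. The series closes with a barrier of 25.7 kcal/mol in electronic energy above the reactant at its lowest located minimum at ωB97X-D/def2-SVP//B3LYP-D3(BJ)/def2-SVP in the gas phase.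

Now the reaction energies, which compare the closed ring with the open chain. For these two sides, the calculation returns a reaction energy of -10.2 kcal/mol in electronic energy between the separate, relaxed molecules of the two sides at B3LYP-D3(BJ)/def2-SVP in the gas phase. The opening single point has a reaction energy of -11.5 kcal/mol in electronic energy between the separate, relaxed molecules of the two sides at B3LYP/6-31G(d)//B3LYP-D3(BJ)/def2-SVP in the gas phase. Next comes a reaction energy of -4.2 kcal/mol in electronic energy between the separate, relaxed molecules of the two sides at PBE0-D3(BJ)/def2-TZVP//B3LYP-D3(BJ)/def2-SVP in the gas phase. The following single point yields a reaction energy of -4.1 kcal/mol in electronic energy between the separate, relaxed molecules of the two sides at ωB97X-D/6-311+G(d,p)//B3LYP-D3(BJ)/def2-SVP in the gas phase. The series ends with a reaction energy of -4.3 kcal/mol in electronic energy between the separate, relaxed molecules of the two sides at ωB97X-D/def2-SVP//B3LYP-D3(BJ)/def2-SVP in the gas phase.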